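Start with what is drawn on the page. `O=[S@@:7]1[CH2:3][C:6](c2ccccc2Cl)=[CH:2][CH2:9][O:5]1` is a six-membered ring made of S7, C3, C6, C2, C9 and O5. Sulfur S7 carries one extra oxygen outside the ring, and inside the ring it is bonded to the methylene carbon C3 on one side and to the ring oxygen O5 on the other. Next to C3 stands C6, which bears the chlorophenyl group and is double-bonded to C2. The chlorine sits on the aryl carbon right beside the one joined to C6. C9 is the second methylene carbon, and it links C2 to O5. Each of the two carbons that lose a bond to a heteroatom is therefore a methylene carbon, and the aryl group stands next to one of them.

The reaction as drawn is `O=[S@@:7]1[CH2:3][C:6](c2ccccc2Cl)=[CH:2][CH2:9][O:5]1>>O=[S:7]=[O:5].Clc1ccccc1[C:6](=[CH2:3])[CH:2]=[CH2:9]`. Two bonds break, C3-S7 and C9-O5. C3-C6 rises to a double bond, C2-C9 rises to a double bond, C6-C2 drops to a single bond and O5-S7 rises to a double bond. Out come sulfur dioxide, `O=S=O`, and the diene `C=CC(=C)c1ccccc1Cl`.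

The same bonds change on both paths, and the fork lies in the shape of the transition state: the endo path is drawn from `O=[S@@]1CC(c2ccccc2Cl)=CCO1` and the exo path from `O=[S@]1CC(c2ccccc2Cl)=CCO1`, but these two drawings are mirror images, and either enantiomer can take either path.

The forecaster reasoned that the question would be which arrangement of the oxygen on S7 would give the better-stabilised transition state. The forecaster pictured that oxygen lying over the forming diene on the endo path, able to donate into it. On the exo path the oxygen would be turned away and that help would be lost. The forecaster judged that the chlorophenyl group on C6 would act alike on both paths and would bring no strong bias. The forecaster expected that the endo path would have the lower barrier, and it guessed a size for the gap as well.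

Unless something else is named, an energy here is an electronic energy at ωB97M-V/def2-TZVP on geometries from B3LYP-D3(BJ)/def2-SVP in the gas phase, and a barrier is counted from the reactant at its lowest located minimum. As to the two barriers, the blind forecast that the endo path would have the lower barrier holds: the barrier in electronic energy above the reactant at its lowest located minimum at ωB97M-V/def2-TZVP//B3LYP-D3(BJ)/def2-SVP in the gas phase on the exo path, 26.6 kcal/mol, is higher than that on the endo path, 24.4 kcal/mol. The blind forecast of 2.0 kcal/mol for the gap by which the endo path would lie below the other, both barriers taken in electronic energy above the reactant at its lowest located minimum at ωB97M-V/def2-TZVP//B3LYP-D3(BJ)/def2-SVP in the gas phase, came out 0.2 kcal/mol too small, which counts as a hit.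

What do the two transition states look like? On both paths the reacting atoms form a ring of six atoms. In the calculation, the endo saddle point has lengths of 2.22 Å for C3-S7 and 2.00 Å for C9-O5 at the endo transition state. The optimised exo saddle point has lengths of 2.28 Å for C3-S7 and 2.01 Å for C9-O5 at the exo transition state.

On the computed barriers, the barrier in electronic energy above the reactant at its lowest located minimum at ωB97M-V/def2-TZVP//B3LYP-D3(BJ)/def2-SVP in the gas phase of the exo path lies 2.2 kcal/mol above that of the endo path. The endo path is favoured over the exo path, of the paths computed.

Now the two structures side by side: C3-S7 at the exo transition state, 2.28 Å, is longer than that bond at the endo transition state, 2.22 Å. For how far each bond has moved, the bond orders are of Wiberg's kind, in the IAO basis, at B3LYP-D3(BJ)/def2-SVP. The two paths are about the same in the C9-O5 distance, the share of its change in bond order that C3-S7 has made and the share of its change in bond order that C9-O5 has made, all at the transition state. On where the saddle point stands along the path, the transition state is central in both paths. Between the starting ring and the two fragments, the reaction energy in electronic energy between the separate, relaxed molecules of the two sides at ωB97M-V/def2-TZVP//B3LYP-D3(BJ)/def2-SVP in the gas phase on the endo path, 10.1 kcal/mol, and that on the exo path, 10.2 kcal/mol, are about the same, and the small gap between them can only come from the conformers computed.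

One more pair of barriers remains. The endo path has a barrier of 19.6 kcal/mol in electronic energy above the reactant at its lowest located minimum at B3LYP-D3(BJ)/def2-SVP in the gas phase on the endo path. The exo path comes to a barrier of 21.9 kcal/mol in electronic energy above the reactant at its lowest located minimum at B3LYP-D3(BJ)/def2-SVP in the gas phase on the exo path.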